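Which bonds have to be made and broken in `C[N:8]=[C:9]=[N:3]c1ccoc1.C[C:6](=[O:10])[OH:5]>>C[NH:8]/[C:9](=[N:3]/c1ccoc1)[O:10][C:6](C)=[O:5]`, and what stands at the reacting atoms on each side? N8-H5 and C9-O10 have to be made, and O5-H5 has to be broken. As drawn, from left to right, this step is an addition of a carboxylic acid to a carbodiimide over a ring of six, giving the O-acylisourea. On the left, the carbodiimide `C[N:8]=[C:9]=[N:3]c1ccoc1` has its central carbon C9 double-bonded to both N8 and N3. N8 carries a methyl group. N3 carries a furan ring of five atoms, bonded through the ring position next but one to the ring oxygen. The carboxylic acid `C[C:6](=[O:10])[OH:5]` has a methyl group on C6, a double bond from C6 to O10, and a single bond from C6 to O5, which bears H5. On the right stands one molecule, the product `C[NH:8]/[C:9](=[N:3]/c1ccoc1)[O:10][C:6](C)=[O:5]`. H5 leaves O5 and ends on N8. N8-C9 drops to a single bond. O10, the doubly bonded oxygen of the acid, is the atom that bonds to C9. O10-C6 drops to a single bond, and C6-O5 rises to a double bond. In the product, C9 carries N8, O10 and a double bond to N3, and O10 links C9 to C6. A reaction energy is the difference between the separate, relaxed molecules of the two sides; the energies are electronic, in the gas phase; both levels are run on one set of geometries, from B3LYP-D3(BJ)/def2-SVP. From B3LYP-D3(BJ)/def2-SVP to B3LYP-D3(BJ)/def2-TZVP this step's reaction energy goes from -22.1 kcal/mol to -15.4 kcal/mol; the shift is +6.7 kcal/mol. Among the 49 steps counted for this class, the same change of level shifts the reaction energy by +6.5 kcal/mol in the median, by +6.1 kcal/mol to +7.3 kcal/mol in eight of ten; among those counted, this step lies inside that span. For a further step of this class, the class's rule gives its reaction energy at B3LYP-D3(BJ)/def2-TZVP as the one at B3LYP-D3(BJ)/def2-SVP plus 6.5 kcal/mol; the margin is 0.8 kcal/mol (how far the span above reaches from its median); the margin tells how well the one level can stand in for the other in this class, not how accurate either is. On this step: -22.1 kcal/mol plus 6.5 kcal/mol gives -15.6 kcal/mol; at B3LYP-D3(BJ)/def2-TZVP the calculation gives -15.4 kcal/mol; 0.2 kcal/mol apart, inside the margin.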